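`[Pd+:3]([C@H:5]([CH2:1]c1oc(cc1)C(NC(NNC(=O)c1cccs1)=S)=O)C(OC)=O)(<-[P:6](C)(C)C)<-[P:2](C)(C)C`

How high is the barrier when H1 leaves C1 for the metal? Here is the step: `[Pd+:3]([C@H:5]([CH2:1]c1oc(cc1)C(NC(NNC(=O)c1cccs1)=S)=O)C(OC)=O)(<-[P:6](C)(C)C)<-[P:2](C)(C)C>>[PdH+:3]<-1(<-[P:6](C)(C)C)(<-[P:2](C)(C)C)<-[CH:1](c2oc(C(NC(NNC(=O)c3cccs3)=S)=O)cc2)=[CH:5]1C(=O)OC` What happens here is a beta-hydride elimination at cationic palladium. On Pd3 sits C5, which carries a methyl ester and is bonded to C1, and C1 carries H1 and a furan ring, whose far carbon bears an acyl chain ending in a thiophene ring. Both geometries and energies rest on OrbMol v2, a neural network potential. At the start Pd3 bears two trimethylphosphine ligands. At the start H1 and C1 are held by Pd3 in an agostic contact, which the drawing does not show. The whole is a singly charged cation, taken without a counterion. In the drawing Pd3-H1 forms while C1-H1 breaks; C1 joins Pd3 as part of the bound alkene. On Pd3, C5 lies opposite P6 at the start and the former H1 opposite P2 at the end; rearranged forms were not computed.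

The forecaster worked from the drawing, the type of step and a note on the start, and saw no number. The forecaster reasoned that the start was already a cationic alkyl with the C1-H1 bond leaning into the vacant site on Pd3, so much of the approach had been paid for and only a short slide of H1 onto the metal remained. That pointed to a small barrier, with the positive charge keeping Pd3 electrophilic. Some groups pushed upward, though: the small, strongly donating phosphine at P2 sat opposite the incoming H1, an unhappy place for a hydride, and the ester on C5 left the alkene electron-poor and weakly held, with the furan offering some compensation. Turning the crowded alkene upright was taken to cost a little more. The new palladium-hydride bond and the conjugated alkene were thought to recover much of the broken bond's energy, which left the end slightly uphill. The saddle was pictured as late, near the end in energy, with Pd3-H1 almost formed and C1-H1 well stretched.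

Now the calculation. OrbMol v2 aims to copy ωB97M-V/def2-TZVPD, and a small network taught at this level on like steps corrected the electronic energies. On to the energies. The zero is the first minimum, with gas-phase electronic energy. The path passes through a saddle point 9.3 kcal/mol above the start. The path started from one initial conformer. For the barrier the guess was 6.0 kcal/mol, 3.3 kcal/mol too low. The end lies 7.8 kcal/mol above the start. The guess for the end minus the start, 3.0 kcal/mol, turned out 4.8 kcal/mol too low. Notes on those energies come next. One barrier of the step, forward or back, is near the error of the method. Electronic energies contain no zero-point energy, while a hydrogen moves in this step.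

Next, the bonds the forecast sized. C1-H1 is 1.15 Å in the first minimum and 1.74 Å at the saddle. On C1-H1 in the transition state the forecaster said 1.50 Å, which is 0.24 Å too short. Pd3-H1 is 1.59 Å at the transition state and 1.56 Å in the second minimum. The guess for Pd3-H1 at the transition state, 1.62 Å, came out 0.03 Å too long. The carbon frame and the phosphines move along with H1. In the first minimum Pd3-C1 is 2.42 Å, at the saddle point 2.28 Å. In the first minimum Pd3-C5 is 2.05 Å, at the saddle point 2.16 Å, in the second minimum 2.30 Å. C5-C1 stands at 1.41 Å in the transition state, against 1.51 Å in the first minimum and 1.37 Å in the second minimum. At the transition state Pd3-P2 comes to 2.36 Å; it is 2.26 Å in the first minimum and 2.41 Å in the second minimum. At the saddle point Pd3-P6 stands at 2.30 Å; it is 2.37 Å in the first minimum and 2.26 Å in the second minimum. The bound alkene ends with its two groups on opposite sides of the double bond.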